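Two bonds have to break in `Cl[C:5]1=[C:4](c2ccccc2)[CH2:8][C:7](=[O:9])[CH2:1]1>>[O+:9]#[C-:7].Cl[C:5](=[CH2:1])[C:4](c1ccccc1)=[CH2:8]`: C1-C7 and C8-C7. No bond is drawn between atoms that were apart at the start; the remaining changes are changes of order among atoms already joined.

What are the three molecules? The reactant `[O:9]=[C:7]1[CH2:1][C:5](Cl)=[C:4](c2ccccc2)[CH2:8]1` is a ring of five carbon atoms, which run C1, C5, C4, C8, C7 and back to C1. The products are carbon monoxide `[C-]#[O+]` and the open-chain diene `C=C(Cl)C(=C)c1ccccc1`.

The step drawn here, read from left to right, is a cheletropic loss of carbon monoxide from a cyclic ketone to a diene.

What does C7 carry? C7 is the carbonyl carbon, doubly bonded to O9 and singly bonded to C1 and C8. Its two ring bonds are the two that break, so C7 leaves the ring with O9 still attached. C7-O9 is drawn double in the ketone and triple in carbon monoxide.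

What stands next to the carbonyl carbon? C1 and C8 are methylene groups, each with two hydrogens, one on either side of C7. Beyond them lie the two alkene carbons: C1 is bonded to C5, and C8 is bonded to C4. C5 bears the chlorine atom, C4 bears the phenyl group, and C5 and C4 are joined by the one carbon-carbon double bond of the ring.

How do the two breaking bonds compare as drawn? Each joins the carbonyl carbon to a methylene carbon. Their surroundings differ: C1 is attached to the carbon bearing chlorine, and C8 is attached to the carbon bearing the phenyl group.

What becomes of the four carbons left behind? They form an open chain, C1, C5, C4, C8, with methylene ends at C1 and C8. C1-C5 rises to a double bond. C4-C8 rises to a double bond. C5-C4 drops to a single bond.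

Which bonds stay untouched? No bond to the chlorine atom or to the phenyl group changes in this step. The chlorine stays on C5 and the phenyl group on C4, so these two substituents end up on the two inner carbons of the diene, on adjacent atoms, as they were in the ring.

At B3LYP-D3(BJ)/def2-SVP in the gas phase: electronic energies, counted from the minimum at the reactant end of the path; a bond's progress is the share made of its change in Wiberg bond order between the path's two ends. This step's barrier is 56.6 kcal/mol and its reaction energy +30.6 kcal/mol. The saddle point has C1-C7 at 2.16 Å (bond order 0.39) and C8-C7 at 2.09 Å (bond order 0.43). At the saddle point the two breaking bonds have come 58% of their way on the mean; its class, 333 steps computed alike, has a median of 58%, with eight of ten from 56% to 60%: this step lies inside that span. Up to a reaction energy of +28.4 kcal/mol, their median, these steps make up the less uphill half, with saddle points at a median of 57%; the other half at 58%: within a point of each other: in this class the two halves do not part; this step is of the more uphill half. Taken class by class, 87 classes computed alike: the classes' saddle points lie at a median of 27% in the third with the most downhill median reaction energies (-107.9 kcal/mol to -31.5 kcal/mol), 39% in the middle third, 51% in the third at the uphill end (-9.5 kcal/mol to +39.7 kcal/mol); this step's class, at +28.4 kcal/mol, belongs to the last third; for related steps textbooks know this direction, the more downhill the earlier the saddle point, as the Hammond postulate. Eight of ten or more of the steps of this step's class keep within 2 points of its median; allow for as much on a next step of the class. B3LYP-D3(BJ)/def2-SVP puts this step's reaction energy too high: on the same geometries ωB97M-V/def2-TZVP gives +24.9 kcal/mol. At ωB97M-V/def2-TZVP the median reaction energy for this step's class would be about +24 kcal/mol in place of +28.4 kcal/mol.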